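How much of a new bond has to be in place when an open chain reaches the crest of its path to a ring? Take this case and work through it with me: `CC(=O)OC[C:6]#[N+:8][N-:2]/[CH:7]=[N:4]/C>>CC(=O)OC[c:6]1[n:4](C)[cH:7][n:2][n:8]1`.

As drawn, from left to right, this step is a ring closure of an N-imidoyl nitrile imine to a 4H-1,2,4-triazole.

Read the left side atom by atom, as you would at the board. C6 carries a methylene group, and that methylene holds the oxygen of an ester. C6 is triply bonded to N8, which bears a formal plus charge. N8 is joined to N2, which bears a formal minus charge. N2 is joined to C7, a carbon with one hydrogen, and C7 is doubly bonded to N4, which carries a methyl group. So C6, N8, N2, C7 and N4 make up a chain of five atoms.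

Now the right side. The product holds a five-membered ring of two carbons and three nitrogens. Which bond is new? One bond forms, C6-N4, and no bond breaks. The formal charges are gone. The drawing changes around the ring as well: C7-N4 drops to a single bond, N2-C7 rises to a double bond, and the triple bond C6-N8 appears as a double bond of the ring.

That leaves you with questions. How far has C6-N4 come at the transition state? Where do the bonds of the chain stand at that moment? Do the bonds change in one sweep or in separate stages? Does charge pass between the two atoms that meet?

The charges are IAO charges and the bond orders are of Wiberg's kind, in the IAO basis, at B3LYP-D3(BJ)/def2-SVP. Take the optimised structure: it has C6-N4 measuring 2.50 Å at the transition state, against C6-N4 measuring 1.38 Å at the product end of the path. In bond order you find C6-N4 with a bond order of 0.18 at the transition state. C6-N4 has covered 10% of the way to its product bond order. For the bonds along the chain, the calculation has N2-C7 with a bond order of 1.13, C6-N8 with a bond order of 2.17 and C7-N4 with a bond order of 1.79.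

Where does that put the saddle point? The saddle point is early. And the sweep or the stages? Along the path the bonds change in one stage.

What about charge? For the carbon, the calculation has 0.00 e on C6 at the reactant end of the path and 0.06 e on C6 at the transition state. For the nitrogen, you get -0.33 e on N4 at the reactant end of the path and -0.31 e on N4 at the transition state.

How high is the climb? Here the level is ωB97M-V/def2-TZVP//B3LYP-D3(BJ)/def2-SVP in the gas phase, energies are told in electronic energy and a barrier is measured from the reactant at its lowest located minimum, save where something else is named. The calculation gives a barrier that comes to 3.6 kcal/mol above the reactant at its lowest located minimum, in electronic energy at ωB97M-V/def2-TZVP//B3LYP-D3(BJ)/def2-SVP in the gas phase. And where does the step end? You arrive at a reaction energy of -66.2 kcal/mol between the reactant and the product, each at its lowest located minimum, in electronic energy at ωB97M-V/def2-TZVP//B3LYP-D3(BJ)/def2-SVP in the gas phase.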